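What sits on the reacting atoms in `FC(F)(F)[C:2]#[N+:4][S-:6].CS[CH:1]=[CH2:3]>>CS[C@@H:1]1[C:2](C(F)(F)F)=[N:4][S:6][CH2:3]1`? C2 carries a trifluoromethyl group, C1 carries a methylthio group and one hydrogen, and C3 is a methylene end.

As drawn, from left to right, this step is a 1,3-dipolar cycloaddition of a nitrile sulfide to an alkene.

What are the two molecules on the left? `FC(F)(F)[C:2]#[N+:4][S-:6]` is the nitrile sulfide: C2 is triple-bonded to N4, which has a formal positive charge, and S6, bonded to N4, has a formal negative charge. `[CH2:3]=[CH:1]SC` is the alkene, with a double bond between C1 and C3 and the sulfur of the methylthio group bonded directly to C1.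

What is the molecule on the right? `CS[C@H:1]1[CH2:3][S:6][N:4]=[C:2]1C(F)(F)F` is a five-membered ring made up of C1, C2, N4, S6 and C3. It has no formal charges, and C1 is drawn as a stereocentre.

Which bonds are new, and which are gone? C2-C1 forms and S6-C3 forms, and no drawn bond breaks. C1-C3 drops to a single bond. C2-N4, a triple bond on the left, is a double bond on the right.

A reaction energy is the difference between the separate, relaxed molecules of the two sides; the geometries come from B3LYP-D3(BJ)/def2-SVP and stay the same at both levels; the energies are electronic, in the gas phase.

This step's reaction energy is -53.0 kcal/mol at B3LYP-D3(BJ)/def2-SVP and -60.9 kcal/mol at ωB97M-V/def2-TZVP: the reaction energy shifts by -7.9 kcal/mol.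

In this class, with 792 steps counted, the shift has its median at -7.6 kcal/mol; -9.4 kcal/mol to -6.3 kcal/mol holds eight of ten; this step, one of those counted, lies inside that span.

With a further step of this class in hand, take 7.6 kcal/mol off its reaction energy at B3LYP-D3(BJ)/def2-SVP to estimate the one at ωB97M-V/def2-TZVP, allowing 1.8 kcal/mol (how far that span reaches from its median); what the margin covers is the shift's spread among the counted steps, not the error of either level.

For this step the rule yields -53.0 kcal/mol less 7.6 kcal/mol, that is -60.6 kcal/mol; at ωB97M-V/def2-TZVP the calculation gives -60.9 kcal/mol; the two values lie 0.3 kcal/mol apart, inside the margin.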